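`Clc1ccc(/[CH:5]=[S+:6]/[O-:2])cc1.N#CC[C:3]#[CH:7]>>N#CC[C:3]1=[CH:7][O:2][S:6][C@@H:5]1c1ccc(Cl)cc1`

`Clc1ccc(/[CH:5]=[S+:6]/[O-:2])cc1.CS[C:3]#[CH:7]>>CS[C:3]1=[CH:7][O:2][S:6][C@H:5]1c1ccc(Cl)cc1`

Taken from left to right as drawn, each of the two reactions is a 1,3-dipolar cycloaddition of a sulfine (a thiocarbonyl oxide) to an alkyne.

The single change between the two reactions is the group on C3: a cyanomethyl group in the cyanomethyl member, a methylthio group in the methylthio member. On the left-hand side of both stands the same sulfine, whose C5 bears a chlorophenyl ring and one hydrogen and is double-bonded to S6; S6 carries a formal positive charge and is bonded to O2, which carries a formal negative charge. Beside it stands a terminal alkyne, with the triple bond C3-C7 and one hydrogen on C7. On the right-hand side of each reaction stands one molecule, a ring of five atoms that runs C3, C7, O2, S6, C5 and back to C3. Two bonds are new in it, in both members: C5-C3 forms, and O2-C7 forms. C5-S6 drops to a single bond, C3-C7 is drawn double in place of triple, and the two formal charges are gone. No bond is gone entirely. The changed group is attached directly to C3, an atom whose bonds change, on both sides: at the alkyne end on the left, on a ring carbon on the right, where C3 is joined to C5 and C7. In the cyanomethyl member a methylene carbon makes the attachment, and the cyano group stands on that carbon; in the methylthio member a sulfur atom makes it, and the methyl group stands on that sulfur.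

Which member has the lower, that is the more negative, reaction energy is said only for differences above 1.0 kcal/mol; the four numbers rest on the structures optimised at B3LYP-D3(BJ)/def2-SVP; a reaction energy is, for both members, the difference between the separate, relaxed molecules of the two sides, left-hand side subtracted from right-hand side; the four reaction energies are electronic energies, computed for the gas phase. Taken at B3LYP-D3(BJ)/def2-SVP, the reaction energy is -65.4 kcal/mol in the cyanomethyl member's case and -63.9 kcal/mol in the methylthio member's: a difference of 1.5 kcal/mol, and the cyanomethyl member lies lower. At B3LYP-D3(BJ)/def2-TZVP the cyanomethyl member shows a reaction energy of -47.3 kcal/mol, the methylthio member one of -45.4 kcal/mol; the difference comes to 1.9 kcal/mol, and the lower value belongs to the cyanomethyl member. The difference, the methylthio member's reaction energy less the cyanomethyl member's, is what a formal exchange would cost or give: the methylthio member's reaction forwards together with the cyanomethyl member's backwards. As the level changes, the cyanomethyl member's reaction energy shifts by +18.1 kcal/mol, the methylthio member's by +18.5 kcal/mol; with its sign, the difference is +1.5 kcal/mol before and +1.9 kcal/mol after the change, 0.4 kcal/mol apart. In this class, where 617 pairs of 500 reactions are counted, the median shift of a reaction energy is 18.9 kcal/mol in size, the median change of a difference 0.6 kcal/mol; eight in ten differences change by 1.3 kcal/mol or less; 470 pairs can be ranked at B3LYP-D3(BJ)/def2-SVP, and at B3LYP-D3(BJ)/def2-TZVP the ranking is unchanged in 422, reversed in none and lost, as too close, in 48; the pairs counted for the class include this pair. In the case of one more pair from this class, take the difference at B3LYP-D3(BJ)/def2-TZVP to be its value at B3LYP-D3(BJ)/def2-SVP: within 1.3 kcal/mol of that value eight times out of ten; of the 470 ranked pairs the ranking survives in 422; a difference changes by 0.6 kcal/mol in the median, a reaction energy on its own shifts by 18.9 kcal/mol: at least twice as much; agreement between the two settings is counted; the accuracy of either level is a separate matter. For this pair the rule is off by 0.4 kcal/mol, a miss within the 1.3 kcal/mol that covers eight pairs in ten; the ranking is the same both times: the cyanomethyl member lies lower at B3LYP-D3(BJ)/def2-SVP and at B3LYP-D3(BJ)/def2-TZVP.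

How often such an estimate holds was counted on some computed cases of the class; for further cases it may hold less often.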